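On seeing `[H]/N=[C:4]1\[C-:2](C)[C:8](C)(C)[NH2+:1]1`, the forecaster thought of a four-membered ring that should open with ease. The ring is made of N1, C4, C2 and C8. N1 carries two hydrogens and a formal positive charge, C2 carries a methyl group and a formal negative charge, C8 carries two methyl groups, and C4 bears an exocyclic imine nitrogen. In the product `[H]/N=[C:4](\[C:2](C)=[C:8](C)C)[NH2:1]` the ring is gone. C8-N1 breaks, C2-C8 rises to a double bond, and both formal charges disappear from the drawing.

The forecaster pictured the step as an elimination in which the lone pair at C2 would roll into the bond to C8 while the ammonium nitrogen would leave. The forecaster reasoned that the reactant should store much energy in its small ring. It reasoned that opposite formal charges held close to each other would have nothing around them to steady them. The forecaster argued that a carbon with four substituents bonded to a positively charged nitrogen should have a long and weak bond from the start. The forecaster held that the nitrogen would leave as a neutral group, and that no proton would have to move for this. The two methyl groups on C8 were expected to steady the alkene carbon as it develops. The forecaster mistakenly assumed that the ring would hold the carbanion in place for overlap with the breaking bond, when the small ring in fact holds the lone pair poorly aligned with that bond. The forecaster concluded that the driving force would be very large, so the transition state should look like the reactant. A low barrier was expected, and the breaking bond was expected to be stretched only moderately at the saddle point.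

Now the calculation. The reacting atoms form a ring of four atoms at the transition state, and the path runs in one stage. The saddle point has a single imaginary frequency of 518i cm-1. The geometry of the breaking bond comes next: the calculation gives a C8-N1 distance of 1.54 Å at the reactant end of the path and a C8-N1 distance of 1.91 Å at the transition state. How much of the bond is left there is a matter of bond orders; by bond order is meant the Wiberg bond order in the IAO basis, by charge the IAO charge, at B3LYP-D3(BJ)/def2-SVP. The calculation gives a bond order of 0.53 for C8-N1 at the transition state, and C8-N1 has made 40% of its change in bond order. Around the ring it gives a bond order of 1.19 for C2-C8, a bond order of 1.30 for C4-C2 and a bond order of 0.90 for C4-N1. The charges on the two atoms that part can be followed as well. For the nitrogen the calculation gives N1 with a charge of -0.24 e at the reactant end of the path and N1 with a charge of -0.37 e at the transition state. For the carbon it gives C8 with a charge of 0.17 e at the reactant end of the path and C8 with a charge of 0.21 e at the transition state.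

The remaining question is what the opening costs and what it returns. On the energies, what follows is electronic energy at M06-2X/def2-TZVP on geometries from B3LYP-D3(BJ)/def2-SVP in the gas phase wherever nothing else is named, with each barrier counted from the minimum at the reactant end of the path. The calculation gives a barrier of 15.8 kcal/mol in electronic energy above the minimum at the reactant end of the path at M06-2X/def2-TZVP//B3LYP-D3(BJ)/def2-SVP in the gas phase. For the whole step it gives a reaction energy of -47.1 kcal/mol in electronic energy between the minima at the two ends of the path at M06-2X/def2-TZVP//B3LYP-D3(BJ)/def2-SVP in the gas phase.

The guesses can now be taken one at a time. On the length of the breaking bond, the blind forecast of 1.98 Å for C8-N1 at the transition state came out 0.07 Å too long, which counts as a hit. On the place of the saddle point along the path, the blind forecast that the transition state would be early holds: the transition state is early. On the height of the climb, the blind forecast of 7.0 kcal/mol for the barrier in electronic energy above the minimum at the reactant end of the path at M06-2X/def2-TZVP//B3LYP-D3(BJ)/def2-SVP in the gas phase came out 8.8 kcal/mol too low.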